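`s1ccc2c1[C@@H:3](COc1ccc(OC)cc1)[N:6]([C:5]([c:2]1ccc(Cl)s1)=[O:4])[CH2:1]C2`

A: The part that moves is the link C5-N6, in this molecule: `s1ccc2c1[C@@H:3](COc1ccc(OC)cc1)[N:6]([C:5]([c:2]1ccc(Cl)s1)=[O:4])[CH2:1]C2`

B: C5 carries O4 and, through C2, a chlorinated thiophene ring. N6 belongs to a six-membered ring fused to a second thiophene, and it holds C3 and C1. C3 bears the methoxyphenoxymethyl arm.

A: No bond forms or breaks: this is a turn about the bond from carbon to nitrogen in a tertiary amide.

B: What do the numbers rest on?

A: The origin of both geometries and energies is OrbMol v2 (a neural network potential).

B: The forecaster saw only the drawing and took C5-N6 for a true amide link, with the nitrogen lone pair donating into the carbonyl, and reasoned that the barrier was the lost resonance plus any steric change. That barrier was placed below the one in a simple alkyl amide, as the electron-rich chlorothiophene ring competed with nitrogen for the carbonyl, the gas phase offered no help to the dipolar amide, and twisting relieved crowding at the fully substituted nitrogen. The aryloxymethyl arm on C3 was thought to stay roughly axial, away from the amide plane, adding little clash during the turn. The two rotamers seemed close in energy, with C3 beside O4 at the start, and C3 facing the chlorothiophene ring at the end at some cost in strain, partly repaid by a weak attraction between the aromatic groups. The forecaster committed to the end lying slightly higher. At the saddle, nitrogen was pictured pyramidalising and losing conjugation, which stretched C5-N6 toward a single bond.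

A: What did the calculation return?

B: The zero is the first minimum, in gas-phase electronic energy. The calculation returned a 9.7 kcal/mol barrier. A single starting conformer stands behind the barrier.

A: For the barrier the forecast was 14.5 kcal/mol, 4.8 kcal/mol too high.

B: The profile also gives 12.0 kcal/mol for the reverse step. Counted from the start, the final form is 2.3 kcal/mol lower.

A: The forecast of 0.6 kcal/mol for end minus start turned out 2.9 kcal/mol too high.

B: C3 and C1 trade places: C3 is on the side of O4 in the form it leaves, C1 in the form it reaches. The dihedral angle O4-C5-N6-C1 reads 67° at the saddle point, against about 155° in the form it leaves and about 0° in the form it reaches. The torsion O4-C5-N6-C3 reads -65° at the saddle point, against about -10° in the form it leaves and about -145° in the form it reaches. At the saddle point C3 and C1 straddle the carbonyl plane and lean toward O4.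

A: What happens along the axis?

B: C5-N6 measures 1.43 Å at the transition state, against 1.37 Å in the form it leaves and 1.38 Å in the form it reaches.

A: For the axis at the transition state the guess, 1.43 Å, equals what was computed.

B: The sum of the three bond angles at N6 moves from 358° through about 340° in the transition structure to 351°. C5-O4 stands at 1.21 Å in the transition state, against 1.22 Å in the form it leaves and 1.22 Å in the form it reaches.

A: The potential mimics ωB97M-V with def2-TZVPD.

B: The group joined through C5-C2 turns as well. In the form it leaves C5-C2 is 1.49 Å, at the transition state 1.46 Å, in the form it reaches 1.48 Å.

A: Only one of the two ways over the top was computed.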